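Take the drawing before anything else: `CC(=O)O[C:8]([CH:7]=[CH2:1])=[CH2:2].COC(=O)C[CH:5]=[O:3]>>COC(=O)C[C@@H:5]1[CH2:2][C:8](OC(C)=O)=[CH:7][CH2:1][O:3]1`. What sits on the reacting atoms? C8 carries the acetoxy group, and its methylene neighbour C2 is one end of the diene; C7 carries a hydrogen, and the methylene C1 is the other end. In the aldehyde, C5 bears one hydrogen and a methylene group that leads on to the methyl ester group, and O3 is the carbonyl oxygen.

The step drawn here, read from left to right, is a hetero-Diels-Alder reaction of a diene with a heterodienophile.

What must change? Two bonds form, C2-C5 and C1-O3. C5-O3 drops to a single bond, C2-C8 and C7-C1 drop to single bonds, and C8-C7 rises to a double bond. The product as drawn holds a six-membered ring of O3, C5, C2, C8, C7 and C1, with the acetoxy group on C8.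

Where do the structures behind any energy come from? The saddle point and the minima on both sides were optimised at B3LYP-D3(BJ)/def2-SVP. At the saddle point the reacting atoms form a ring of six atoms, and the shape is endo. How high does that saddle point stand, and does its height depend on the level at which the energy is taken? Any number needs its terms, and here the setting, unless another is named: electronic energy, B3LYP-D3(BJ)/def2-SVP, the gas phase, with a barrier measured from the separated molecules.

Start with the geometry's own level, where the calculation has an 11.7 kcal/mol barrier at B3LYP-D3(BJ)/def2-SVP in the gas phase, in electronic energy, above the separated molecules. And the product side? The step comes with a reaction energy of -30.8 kcal/mol at B3LYP-D3(BJ)/def2-SVP in the gas phase, in electronic energy, between the separate, relaxed molecules of the two sides.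

Now keep the structures and change the level, as a single point on them. What does B3LYP/def2-SVP say? The answer is a 22.8 kcal/mol barrier at B3LYP/def2-SVP//B3LYP-D3(BJ)/def2-SVP in the gas phase, in electronic energy, above the separated molecules. Set against the geometry's own level, going from B3LYP-D3(BJ)/def2-SVP to B3LYP/def2-SVP//B3LYP-D3(BJ)/def2-SVP, in electronic energy in the gas phase, raises the barrier, counted from the separated molecules, by 11.1 kcal/mol. The product side at that level has a reaction energy of -22.0 kcal/mol at B3LYP/def2-SVP//B3LYP-D3(BJ)/def2-SVP in the gas phase, in electronic energy, between the separate, relaxed molecules of the two sides.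

A sceptic then asks about a level with another functional and another basis set, and ωB97X-D/def2-TZVP is that case. On the same geometries the calculation arrives at a 20.2 kcal/mol barrier at ωB97X-D/def2-TZVP//B3LYP-D3(BJ)/def2-SVP in the gas phase, in electronic energy, above the separated molecules. Against the same reference, going from B3LYP-D3(BJ)/def2-SVP to ωB97X-D/def2-TZVP//B3LYP-D3(BJ)/def2-SVP, in electronic energy in the gas phase, raises the barrier, counted from the separated molecules, by 8.5 kcal/mol. For the two sides of the step, the last number to ask for is a reaction energy of -29.6 kcal/mol at ωB97X-D/def2-TZVP//B3LYP-D3(BJ)/def2-SVP in the gas phase, in electronic energy, between the separate, relaxed molecules of the two sides.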